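How high a barrier stands between this aryl radical and its own allyl group?

The step as drawn: `[CH:3](=[CH2:1])COc1c(cc([N+](=O)[O-])c[c:5]1)/C=N/Nc1nc(-c2ccc(C)cc2)cc(-c2ccccc2)n1>>c1c(-c2ccccc2)nc(nc1-c1ccc(C)cc1)N/N=C/c1cc(c[c:5]2[C@@H:3](COc21)[CH2:1])[N+](=O)[O-]`

This is a five-membered ring closure by an aryl radical onto an allyl group.

Where is the radical, and what can it reach? In the reactant the radical centre is C5, a ring carbon next to the carbon that bears the ether oxygen. That oxygen carries the allyl group: a methylene, then C3, the inner alkene carbon, then C1, the terminal methylene.

Which bonds change? C3-C5 forms, and C1-C3 becomes single. The product carries its radical at C1, and the new ring runs through C5, C3, the methylene, the oxygen and the oxygen-bearing ring carbon.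

What else stands nearby? The same ring carries a nitro group and a hydrazone chain with a diarylpyrimidine on it. Neither sits on a carbon next to C5.

How far apart are the two carbons at the transition state, and how much has the alkene bond stretched there? The saddle point has a C3-C5 distance of 2.31 Å at the transition state and a C1-C3 distance of 1.35 Å at the saddle point. The two flanking structures have C1-C3 of length 1.32 Å at the reactant end of the path and a C1-C3 distance of 1.49 Å at the end of the path, and the new bond comes to a C3-C5 distance of 1.52 Å in the path's last minimum.

What does this cost, and where does the step come out? Here the scale is gas-phase free energy (298 K, 1 atm, low modes after Grimme), from the minimum at the start of the path. Both geometries and energies were obtained with the neural network potential OrbMol v2. The ring closure has a barrier of 4.6 kcal/mol. Its balance is a reaction energy of -32.2 kcal/mol between the minima at either end. The path was followed from a single starting conformer. The potential was built to copy ωB97M-V/def2-TZVPD.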